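`[Au+:1]<-1(<-[C:3](C)#[C:4]1c1cn(N2C[C@@H](CO)CC2)c(=O)nc1[NH2:2])<-[P:5](c1c(cccc1)-c1c(OC)cccc1OC)(C1CCCCC1)C1CCCCC1`

The organic partner, a pyrimidinone with an amino group at N2 on the ring carbon next to the one bearing the alkyne carbon C4, sits on Au1 through C3 and C4: `[Au+:1]<-1(<-[C:3](C)#[C:4]1c1cn(N2C[C@@H](CO)CC2)c(=O)nc1[NH2:2])<-[P:5](c1c(cccc1)-c1c(OC)cccc1OC)(C1CCCCC1)C1CCCCC1>>[Au:1]([C:4]1=[C:3]([NH2+:2]c2nc(=O)n(N3C[C@H](CC3)CO)cc21)C)<-[P:5](C1CCCCC1)(C1CCCCC1)c1c(cccc1)-c1c(OC)cccc1OC`. C3 carries a methyl group, and a ring nitrogen carries a pyrrolidine with a hydroxymethyl group. Arrows mark atoms through which ligands lend electrons to the metal, and arrows from neighbouring carbons stand for one side-on hold. The ligands on Au1 at the start include a dimethoxybiphenylyl dicyclohexylphosphine. What happens here is the attack of an ortho heteroatom on an aryl alkyne bound to gold. The complex bears a single positive charge overall, with no counterion. Both geometries and energies were produced by the neural network potential OrbMol v2. By the drawing, C3-N2 forms, and Au1-C3 breaks, closing a five-membered ring through N2, C3 and C4 and leaving gold on C4 as a vinyl group.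

The forecaster saw the drawing, the kind of step, the method and a note on the starting form, but no number. The forecaster took the phosphine as a strong donor that left gold a moderate activator of the alkyne yet stabilised the vinyl gold to come. It judged N2 a poor nucleophile, its lone pair delocalised into the pyrimidinone and lost on pyramidalising during attack. The closure was judged a strained endo type, with N2 reaching the far carbon C3 across a linear unit and the alkyne bending heavily, while the methyl on C3 added some hindrance but helped hold positive charge there. It reasoned that, with no base present, the product kept an acidic nitrogen with two hydrogens on an electron-poor ring. The forecaster weighed the new carbon-nitrogen bond and the strong gold-vinyl bond against lost conjugation, ring strain and poorly stabilised charge, and judged the step clearly uphill. It expected a late saddle point, lying well toward the product, with the barrier moderately above the endpoint, C3-N2 nearly formed but still long, and Au1-C3 stretched as gold slipped onto C4.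

OrbMol v2 was fitted to ωB97M-V/def2-TZVPD; a small network taught at that level on like steps corrected its electronic energies. The electronic energies hold no zero-point energy. Barriers count from the starting minimum, as gas-phase electronic energy. The step passes over an activation barrier of 23.6 kcal/mol. The barrier is that of one starting conformer. On the barrier the forecaster said 22.0 kcal/mol, which is 1.6 kcal/mol too low. The step ends 7.6 kcal/mol above its start, and the end minimum faces a barrier that comes to 16.0 kcal/mol for the way back. For the end minus the start the forecast stood at 12.0 kcal/mol, 4.4 kcal/mol too high. C3-N2 moves from 2.20 Å in the transition structure to 1.53 Å after the step. For C3-N2 at the transition state the guess was 1.85 Å, 0.35 Å too short. At the transition state Au1-C3 comes to 2.93 Å; it is 2.28 Å before the step and 3.16 Å after the step. For Au1-C3 at the transition state the guess was 2.70 Å, 0.23 Å too short. Before the step Au1-C4 is 2.27 Å, at the transition state 2.10 Å, after the step 2.06 Å. The angle Au1-C4-C3 is 75° before the step, 119° at the transition state and 136° after the step. C4-C3 comes to 1.27 Å in the transition structure, against 1.23 Å before the step and 1.33 Å after the step. Before the step Au1-P5 is 2.31 Å, at the saddle point 2.31 Å, after the step 2.32 Å, and the angle P5-Au1-C4 is 166° at the saddle and 165° after the step. The earlier and later steps of the cycle were left out.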